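Which bonds change in the step `C[CH3:5].O=[N+]([O-])[C:8](O)=[O:3]>>C[CH2:5][C:8](O)([N+](=O)[O-])[OH:3]`, and what stands at its reacting atoms?

The bonds change in a ring of four atoms at the saddle point: C5, H5, O3 and C8. This step is classed by the bonds that change in it: a carbon-carbon bond forms, a hydrogen-oxygen bond forms, a carbon-hydrogen bond breaks and a carbon-oxygen double bond becomes a single bond; the other members are steps that start from two molecules, taken from a public data set and computed anew, that share this pattern. In the steps of one class the same bonds change and the same ones share an atom; the members have at most 10 non-hydrogen atoms.

Ethane, `C[CH3:5]`, is two methyl groups joined by a carbon-carbon single bond; C5 is one of its two carbons, and H5 is one of the three hydrogens on C5. The partner, `[O:3]=[C:8](O)[N+](=O)[O-]`, is built round C8, which carries no hydrogen. C8 bears O3 through a double bond, a hydroxyl group through a single bond, and a nitro group through the nitrogen atom. That nitrogen has a formal plus charge, and one of its two oxygens has a formal minus charge, so the molecule is neutral overall. O3 is a terminal oxygen, bonded to C8 alone. In the step, C5-H5 breaks, C5-C8 forms, H5-O3 forms, and C8-O3 drops to a single bond. The product, `C[CH2:5][C:8](O)([OH:3])[N+](=O)[O-]`, has one new carbon-carbon bond and one new hydroxyl group. C5 now bears C8 in place of H5 and belongs to an ethyl group; O3 now bears the former H5; C8 now has four single bonds, to the ethyl group, the two hydroxyl groups and the nitro group.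

In this class two molecules meet at the saddle point; its barriers here are measured from the separated molecules, at B3LYP-D3(BJ)/def2-SVP, on that level's own geometries and harmonic frequencies, each gas ideal at 1 atm, 298.15 K. From electronic to Gibbs free energy a barrier adds three changes: zero-point energy, thermal enthalpy, and entropy times minus the temperature. This step has an electronic barrier of 72.8 kcal/mol; in free energy it stands at 80.8 kcal/mol: a correction of +8.0 kcal/mol. By itself the entropy term is +10.9 kcal/mol: two molecules that moved freely are one unit at the saddle point, and that motion is now vibration. Over 86 counted steps of the class: a median correction of +9.3 kcal/mol, +7.4 kcal/mol to +10.7 kcal/mol for four in five; this step's correction lies inside that range. For a further step of the class: its electronic barrier plus 9.3 kcal/mol, margin 1.9 kcal/mol: enough in at least four of five counted steps. Applied here the rule yields 82.1 kcal/mol, the calculation 80.8 kcal/mol; that leaves 1.3 kcal/mol, which is inside the margin.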